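Student: Before anything is computed for this molecule, what can be said about its barrier?

Tutor: Let us see how much the structures and a group of related reactions can tell us. We begin with the drawings. One partner is `N[C:2](O)=[O:8]`: the carbon C2 carries a nitrogen and an oxygen by single bonds and is doubly bonded to O8. The other partner is `C[C:3](C)=[CH2:1]`: C3 holds two carbon substituents and is doubly bonded to the methylene end C1. The product is `C[C:3]1(C)[C:2](N)(O)[O:8][CH2:1]1`, a ring of four atoms as drawn. To get there, C3-C2 forms and C1-O8 forms. In the drawings C3-C1 drops to a single bond, and C2-O8 drops to a single bond as well. At the transition state the reacting atoms form a ring of four atoms.

Now we look for relatives. What do the members share?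

The members of the class share this much: C3-C2 and C1-O8 form, and C3-C1 and C2-O8 change their bond order, from two reactant molecules, in the RGD1 data set, computed anew at B3LYP-D3(BJ)/def2-SVP. Nothing else is shared by rule. The numbers of the class are counted over 40 of the reactions of this class from the RGD1 data set that we have computed anew, each with a path of our own that joins its two ends.

Before we lean on such a card, we ask how close its estimates come over its own members. For that we need a convention for the energies: what follows is electronic energy at ωB97M-V/def2-TZVP on geometries from B3LYP-D3(BJ)/def2-SVP in the gas phase wherever nothing else is named, with each barrier counted from the complex of the two partners. The test over the members yields a mean absolute error of 12.3 kcal/mol for the card's own estimate of the barrier in electronic energy (the median of the other members), each member left out in turn. A second count goes with it: for 5% of the members the left-out estimate lies within two kcal/mol of the calculated barrier. Keep both numbers in mind while we go on.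

Where does the class itself lie? Our anchor is a median barrier of the class of 58.0 kcal/mol in electronic energy above the complex of the two partners. Toward the bottom of the spread stands a 10th-percentile barrier of the class of 35.1 kcal/mol.

What does that give for our pair of molecules? Here the class card's estimate of 57.3 kcal/mol for the barrier in electronic energy above the complex of the two partners at ωB97M-V/def2-TZVP//B3LYP-D3(BJ)/def2-SVP in the gas phase, made without this reaction, came out 14.2 kcal/mol too low. That clause already contains the comparison, but the calculated value deserves its own place: the path through the saddle point has a 71.5 kcal/mol barrier in electronic energy above the complex of the two partners at ωB97M-V/def2-TZVP//B3LYP-D3(BJ)/def2-SVP in the gas phase. How does the product end stand against the starting end? The calculation finds a reaction energy of 18.4 kcal/mol in electronic energy between the minima at the two ends of the path at ωB97M-V/def2-TZVP//B3LYP-D3(BJ)/def2-SVP in the gas phase. As for where the top lies along the path, the saddle point is central.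

The lengths remain. How long are the two new bonds at the saddle points of the relatives? For the carbon-carbon bond the card has a 10th-percentile C3-C2 length of 1.68 Å at the transition states of the class. For the carbon-oxygen bond the spread runs between a 10th-percentile C1-O8 length of 1.93 Å and a 90th-percentile C1-O8 length of 2.36 Å. Applied to our reaction, the class card's estimate of 1.83 Å for C3-C2 at the transition state, made without this reaction, came out 0.30 Å too short. For the other bond, the class card's estimate of 2.14 Å for C1-O8 at the transition state, made without this reaction, came out 0.30 Å too long. The optimised saddle point of our own reaction has C3-C2 at 2.13 Å and C1-O8 at 1.84 Å at the transition state.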